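`[CH3:8][OH:4].FC(F)[C:6](C1CCCC1)=[O:7]>>[CH2:8]=[O:4].FC(F)[C@@H:6](C1CCCC1)[OH:7]`

`[CH3:8][OH:4].Fc1cc(F)cc([C:6](C(F)F)=[O:7])c1>>[CH2:8]=[O:4].Fc1cc(F)cc([C@@H:6](C(F)F)[OH:7])c1`

Read from left to right, both reactions drawn here are of one class: each is an uncatalysed transfer of two hydrogens from an alcohol to a carbonyl group.

The single change between the two structures is the group on C6: a cyclopentyl group in the cyclopentyl member, a 3,5-difluorophenyl group in the 3,5-difluorophenyl member. Keep in mind where it sits: directly on an atom that gains a bond. Cyclopentyl is a saturated ring of five carbons, attached through one of them. The 3,5-difluorophenyl group is a benzene ring with two fluorines, each separated by one ring carbon from the point of attachment. None of the bonds in either group forms or breaks.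

Everything else is shared. The alcohol in both is methanol: C8 is its carbon, O4 its oxygen, H4 the hydroxyl hydrogen, and H8 one of the three hydrogens on C8. The other partner is a ketone, with C6 as the carbonyl carbon and O7 as the carbonyl oxygen. Besides the varied group, C6 carries a difluoromethyl group.

Bond bookkeeping, same for both members: H8-C6 and H4-O7 form, H8-C8 and O4-H4 break. H8 passes from carbon to carbon, H4 from oxygen to oxygen. C8-O4 rises to a double bond, and C6-O7 drops to a single bond.

Products: formaldehyde, plus a secondary alcohol in which C6 carries the former H8, the hydroxyl oxygen O7 with the former H4 on it, the difluoromethyl group and the varied group.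

Which barrier is the lower is said only for gaps over 1.0 kcal/mol; the two barriers have one kind of zero: the separated molecules; every barrier below is an electronic energy in the gas phase; the energies at both levels rest on the geometries optimised at B3LYP-D3(BJ)/def2-SVP.

At B3LYP/def2-SVP the calculation gives 25.6 kcal/mol for the cyclopentyl member and 25.9 kcal/mol for the 3,5-difluorophenyl member; the gap, 0.3 kcal/mol, is too close to call.

At B3LYP-D3(BJ)/def2-SVP one finds a barrier of 20.1 kcal/mol for the cyclopentyl member and of 21.2 kcal/mol for the 3,5-difluorophenyl member; the cyclopentyl member's is the lower by 1.1 kcal/mol.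

The barriers move by -5.5 kcal/mol for the cyclopentyl member and by -4.7 kcal/mol for the 3,5-difluorophenyl member between B3LYP/def2-SVP and B3LYP-D3(BJ)/def2-SVP; taken as the 3,5-difluorophenyl member's barrier less the cyclopentyl member's, the gap is +0.3 kcal/mol at B3LYP/def2-SVP and +1.1 kcal/mol at B3LYP-D3(BJ)/def2-SVP, a move of 0.8 kcal/mol.

Among 250 counted pairs that 226 reactions of the class form, the median size of a barrier's move is 5.2 kcal/mol, that of a gap's move 0.6 kcal/mol; 1.2 kcal/mol or less holds for eight of ten gaps; where the gap is called at B3LYP/def2-SVP, in 144 pairs, the order holds at B3LYP-D3(BJ)/def2-SVP in 111, turns in none and is too close to call in 33; the count holds this pair too.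

For a further pair of this class, what the gap is at B3LYP/def2-SVP serves as the estimate at B3LYP-D3(BJ)/def2-SVP, and 1.2 kcal/mol is what eight of ten keep within; a barrier by itself moves by 5.2 kcal/mol in the median, at least twice as far as a gap (0.6 kcal/mol); these numbers leave aside how near either level comes to the truth.

The gap of this pair moves by 0.8 kcal/mol, which lies within the 1.2 kcal/mol of eight in ten; and an order that cannot be called at B3LYP/def2-SVP is called at B3LYP-D3(BJ)/def2-SVP: the lower barrier is the cyclopentyl member's.

How often such an estimate holds was counted on some computed cases of the class; for further cases it may hold less often.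

Outside that comparison, on the same geometries, the more reliable ωB97M-V/def2-TZVP gives barriers of 29.8 kcal/mol for the cyclopentyl member and 30.4 kcal/mol for the 3,5-difluorophenyl member.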